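Bonds to make and break in `CC[C:8](C(=[OH+])[C:3]1=[CH:4][O:2]CCC1)=[CH2:1]>>CC[C+:8]1C(O)=[C:3]2CCC[O:2][C@@H:4]2[CH2:1]1`: C1-C4 forms, C1-C8 drops to a single bond, C3-C4 drops to a single bond, the bond from C3 to the protonated carbonyl carbon rises to a double bond, the carbonyl bond drops to a single bond, and no bond breaks outright. The step drawn here, read from left to right, is a Nazarov cyclisation. C1 is the methylene end on C8, and C8 also carries the ethyl group and the protonated carbonyl carbon. C4 is the ring carbon bonded to O2, with a hydrogen on it, and C3 is its ring neighbour, joined to that same carbonyl carbon.

Reading the two sides: the left structure has one six-membered ring containing an oxygen, and the right structure keeps that ring and adds a five-membered all-carbon ring fused to it. The positive charge is drawn on the carbonyl oxygen on the left; on the right it is drawn on C8, and that oxygen is a hydroxyl group. Only one molecule reacts here, so no separated partners enter the count.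

Open questions for later me: how high is the saddle point on the way to C1-C4? From which starting point is that height counted? How far does it move when the same geometries are recomputed with other methods? Where does the step end up in energy?

Convention for all of these notes: unless the sentence names something else, read every energy as electronic energy at ωB97M-V/def2-TZVP on geometries from B3LYP-D3(BJ)/def2-SVP in the gas phase and every barrier as measured from the reactant at its lowest located minimum. The climb to the saddle point comes out as a barrier of 18.7 kcal/mol at ωB97M-V/def2-TZVP//B3LYP-D3(BJ)/def2-SVP in the gas phase, in electronic energy, above the reactant at its lowest located minimum. The minimum at the reactant end of the path is a starting point of its own, and counting from it the calculation has a barrier of 18.7 kcal/mol at ωB97M-V/def2-TZVP//B3LYP-D3(BJ)/def2-SVP in the gas phase, in electronic energy, above the minimum at the reactant end of the path.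

Now the methods, all on the same structures. With the saddle point and the minima on both sides kept as optimised at B3LYP-D3(BJ)/def2-SVP, the barrier in electronic energy above the reactant at its lowest located minimum in the gas phase comes to 19.7 kcal/mol at B3LYP-D3(BJ)/def2-SVP, 19.0 kcal/mol at M06-2X/6-311+G(d,p), 19.1 kcal/mol at M06-2X/6-31G(d), 16.5 kcal/mol at PBE0-D3(BJ)/def2-SVP and 18.7 kcal/mol at ωB97M-V/def2-TZVP. Each of the other methods can be set against the method that made the geometries. Going from B3LYP-D3(BJ)/def2-SVP to M06-2X/6-311+G(d,p)//B3LYP-D3(BJ)/def2-SVP, in electronic energy in the gas phase, moves the barrier, counted from the reactant at its lowest located minimum, by 0.7 kcal/mol: the two values count as about the same. Going from B3LYP-D3(BJ)/def2-SVP to M06-2X/6-31G(d)//B3LYP-D3(BJ)/def2-SVP, in electronic energy in the gas phase, moves the barrier, counted from the reactant at its lowest located minimum, by 0.6 kcal/mol: the two values count as about the same. Going from B3LYP-D3(BJ)/def2-SVP to PBE0-D3(BJ)/def2-SVP//B3LYP-D3(BJ)/def2-SVP, in electronic energy in the gas phase, lowers the barrier, counted from the reactant at its lowest located minimum, by 3.2 kcal/mol.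

Last, where the step leads. The path has a 10.1 kcal/mol reaction energy at B3LYP-D3(BJ)/def2-SVP in the gas phase, in electronic energy, between the minima at the two ends of the path. The step shows a 7.7 kcal/mol reaction energy at ωB97M-V/def2-TZVP//B3LYP-D3(BJ)/def2-SVP in the gas phase, in electronic energy, between the minima at the two ends of the path.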